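In `C/[N+:5]([CH2-:9])=[CH:3]/[C:6](C)=O.C[CH:1]=[CH2:4]>>C[N:5]1[CH2:9][C@@H:1](C)[CH2:4][C@H:3]1[C:6](C)=O`, the left-hand molecule carries an acetyl group on C3 and a methyl group on N5, and the right-hand molecule carries a methyl group on C1. As drawn, from left to right, this step is a 1,3-dipolar cycloaddition of an azomethine ylide to an alkene. The ylide `[CH2-:9]/[N+:5](C)=[CH:3]\[C:6](C)=O` is drawn with a formal positive charge on N5 and a formal negative charge on C9, a methylene end bearing two hydrogens. N5 stands between C9 and C3, and a double bond joins it to C3, which bears one hydrogen beside the acetyl group. In that group C6 is the carbonyl carbon. The alkene, propene, `[CH2:4]=[CH:1]C`, has one hydrogen on C1, and C4 is a methylene end. Two bonds form: C3-C4 and C9-C1. C4-C1 and N5-C3 each drop to a single bond. The product `C[C:6](=O)[C@@H:3]1[CH2:4][C@H:1](C)[CH2:9][N:5]1C` is a neutral five-membered ring of N5, C9, C1, C4 and C3, with C1 and C3 as its two stereocentres, each drawn with a defined configuration. One level serves throughout, B3LYP-D3(BJ)/def2-SVP, and the energies are electronic; every barrier is taken from the separated molecules; the structures are the gas-phase ones throughout, and a solvent model is laid on them in single-point calculations. For this step a barrier of 2.0 kcal/mol in the gas phase stands beside one of 4.7 kcal/mol in a conductor-like polarizable continuum model of acetonitrile: a change of +2.7 kcal/mol. In the class as counted, 112 steps, the median of the shifts is +2.4 kcal/mol, and +1.7 kcal/mol to +3.5 kcal/mol is the span of eight in ten; this step, itself counted, lies within that span. For a further step that belongs to this class, add 2.4 kcal/mol to the value in the gas phase, and the result estimates that step's barrier in the conductor-like model of acetonitrile; the margin on that is 1.1 kcal/mol, the farthest that the span runs from its median; the margin is as wide as the shift scatters in the class and says nothing of a model's accuracy. Worked through for this step, 2.0 kcal/mol plus 2.4 kcal/mol equals 4.4 kcal/mol, beside 4.7 kcal/mol computed in the conductor-like model of acetonitrile; the gap, 0.3 kcal/mol, lies inside the margin; without the 2.4 kcal/mol of the rule the gap is 2.7 kcal/mol.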